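`FC(F)(F)c1cc[c:9](/[CH:1]=[CH:7]/[CH+][CH:4]=[CH2:5])cc1`

One new bond has to be made, C5-C1, and no bond of the drawn reactant is broken outright. C5-C4 drops to a single bond, and so does C7-C1, while the bond from C7 to the middle carbon of the chain rises to a double bond. The reactant `[CH2:5]=[CH:4][CH+]/[CH:7]=[CH:1]/[c:9]1ccc(C(F)(F)F)cc1` is an open chain of five carbons. C1 carries the aromatic ring through C9, and the trifluoromethyl group stands para to C9 on that ring. The formal positive charge sits on the chain carbon between C7 and C4, and C5 is the methylene end. The product `FC(F)(F)c1cc[c:9]([C@@H:1]2[CH:7]=C[CH+:4][CH2:5]2)cc1` holds a five-membered ring. Its formal positive charge stands on C4, and C1 is bonded to C9, C5 and C7.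

The saddle point and the minima on both sides were optimised at B3LYP-D3(BJ)/def2-SVP, and every other level here is a single point on those geometries. How high is the pass from the open chain to the ring? How far does that number differ from level to level? And what energy separates the two sides of the step at each level?

Unless something else is named, an energy here is an electronic energy at B3LYP-D3(BJ)/def2-SVP in the gas phase, and a barrier is counted from the reactant at its lowest located minimum. The open chain reaches the saddle point over a barrier in electronic energy above the reactant at its lowest located minimum at B3LYP-D3(BJ)/def2-SVP in the gas phase that comes to 19.9 kcal/mol. With only the basis set of the single point changed, the step has a barrier in electronic energy above the reactant at its lowest located minimum at B3LYP-D3(BJ)/def2-TZVP//B3LYP-D3(BJ)/def2-SVP in the gas phase that comes to 20.3 kcal/mol. A second functional, taken with the basis set of the optimisation, yields a barrier in electronic energy above the reactant at its lowest located minimum at PBE0-D3(BJ)/def2-SVP//B3LYP-D3(BJ)/def2-SVP in the gas phase that comes to 15.9 kcal/mol. A third functional comes with two basis sets. Its first pairing delivers a barrier in electronic energy above the reactant at its lowest located minimum at M06-2X/6-311+G(d,p)//B3LYP-D3(BJ)/def2-SVP in the gas phase that comes to 15.0 kcal/mol. Its second pairing brings a barrier in electronic energy above the reactant at its lowest located minimum at M06-2X/def2-TZVP//B3LYP-D3(BJ)/def2-SVP in the gas phase that comes to 16.1 kcal/mol.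

Now the two sides of the step, taken in the same sequence of levels. The ring and the open chain stand apart by a 5.8 kcal/mol reaction energy in electronic energy between the separate, relaxed molecules of the two sides at B3LYP-D3(BJ)/def2-SVP in the gas phase. The basis-set change gives a 7.4 kcal/mol reaction energy in electronic energy between the separate, relaxed molecules of the two sides at B3LYP-D3(BJ)/def2-TZVP//B3LYP-D3(BJ)/def2-SVP in the gas phase. The second functional arrives at a -1.6 kcal/mol reaction energy in electronic energy between the separate, relaxed molecules of the two sides at PBE0-D3(BJ)/def2-SVP//B3LYP-D3(BJ)/def2-SVP in the gas phase. For the third functional, the first pairing gives a -1.1 kcal/mol reaction energy in electronic energy between the separate, relaxed molecules of the two sides at M06-2X/6-311+G(d,p)//B3LYP-D3(BJ)/def2-SVP in the gas phase. The second pairing has a 0.4 kcal/mol reaction energy in electronic energy between the separate, relaxed molecules of the two sides at M06-2X/def2-TZVP//B3LYP-D3(BJ)/def2-SVP in the gas phase.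

What separates each single point from the level of the geometry, for the barrier of this one saddle point? For the basis-set change alone, going from B3LYP-D3(BJ)/def2-SVP to B3LYP-D3(BJ)/def2-TZVP//B3LYP-D3(BJ)/def2-SVP, in electronic energy in the gas phase, moves the barrier, counted from the reactant at its lowest located minimum, by 0.4 kcal/mol, which counts as about the same. For the second functional, going from B3LYP-D3(BJ)/def2-SVP to PBE0-D3(BJ)/def2-SVP//B3LYP-D3(BJ)/def2-SVP, in electronic energy in the gas phase, lowers the barrier, counted from the reactant at its lowest located minimum, by 4.0 kcal/mol. For the third functional with its first basis set, going from B3LYP-D3(BJ)/def2-SVP to M06-2X/6-311+G(d,p)//B3LYP-D3(BJ)/def2-SVP, in electronic energy in the gas phase, lowers the barrier, counted from the reactant at its lowest located minimum, by 4.8 kcal/mol. With its second basis set, going from B3LYP-D3(BJ)/def2-SVP to M06-2X/def2-TZVP//B3LYP-D3(BJ)/def2-SVP, in electronic energy in the gas phase, lowers the barrier, counted from the reactant at its lowest located minimum, by 3.8 kcal/mol.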